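`Fc1cc(F)cc([S@:5]([CH2:3][CH:7]=[CH2:2])=[O:6])c1`

Sulfur S5 carries an oxygen, O6, an allyl chain and a difluorophenyl ring in the step drawn as `Fc1cc(F)cc([S@:5]([CH2:3][CH:7]=[CH2:2])=[O:6])c1>>Fc1cc(F)cc([S:5][O:6][CH2:2][CH:7]=[CH2:3])c1`. As drawn, from left to right, this step is a [2,3]-sigmatropic rearrangement of an allylic sulfoxide or selenoxide (the Mislow-Evans type). The reactant `[CH2:2]=[CH:7][CH2:3][S@:5](=[O:6])c1cc(F)cc(F)c1` is an allyl aryl sulfoxide, drawn with a defined configuration at S5 and with a double bond from S5 to O6. Its aryl group is a phenyl ring with two fluorine atoms, each meta to the ring carbon bonded to S5. The allyl chain is joined to S5 through its methylene carbon C3. C3 is bonded to the methine carbon C7, and C7 carries the terminal methylene carbon C2 through a double bond. The product `[CH2:3]=[CH:7][CH2:2][O:6][S:5]c1cc(F)cc(F)c1` is an allyl sulfenate ester, in which S5 has two neighbours, the aryl ring and O6, each joined by a single bond, and O6 is bonded to C2. Between these two structures, C3-S5 breaks and C2-O6 forms. C7-C3 rises to a double bond, and C2-C7 drops to a single bond. A solvent model enters by single points alone, on the geometries optimised in the gas phase; each barrier stands above the reactant at its lowest located minimum; barriers are told in electronic energy, at B3LYP-D3(BJ)/def2-SVP. The barrier of this step is 12.0 kcal/mol in the gas phase, 13.3 kcal/mol in a conductor-like polarizable continuum model of toluene: the change of medium shifts the barrier by +1.3 kcal/mol. Taking the 157 counted steps of the class together, this change of medium moves the barrier by +1.5 kcal/mol in the median; +1.0 kcal/mol to +1.8 kcal/mol covers eight of ten steps; this step, itself counted, lies within that span. As for a further step of this class, the barrier in the gas phase plus 1.5 kcal/mol serves as the estimate of the one in the conductor-like model of toluene; the margin on that is 0.5 kcal/mol, the farthest that the span runs from its median; the margin takes up the spread of the shift: how near a continuum model comes to a real solvent is another matter. With this step's own numbers the rule reads 12.0 kcal/mol plus 1.5 kcal/mol, or 13.5 kcal/mol; computed in the conductor-like model of toluene, the barrier is 13.3 kcal/mol, a distance of 0.2 kcal/mol, inside the margin; the barrier in the gas phase, left as it is, lies 1.3 kcal/mol from the value computed in the conductor-like model of toluene. On the same geometries the more reliable ωB97M-V/def2-TZVP gives this step a gas-phase barrier of 24.3 kcal/mol.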